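I start with the drawing: `C1C[N+:8]([O-:7])=[CH:5]C1.C[C:4](C)=[CH:2][N+](=O)[O-]>>C[C:4]1(C)[C@@H:5]2CCC[N:8]2[O:7][C@@H:2]1[N+](=O)[O-]`. C2 carries the nitro group. C4 carries two methyl groups. C5 sits in a five-membered ring and is doubly bonded to N8, and N8 carries O7. As drawn, from left to right, this step is a 1,3-dipolar cycloaddition of a nitrone to an alkene. Two bonds form, C5-C4 and O7-C2. C5-N8 drops to a single bond in the same step, and so does C4-C2.

The forecaster reasoned that the nitro group should make the alkene a good partner for a reactive cyclic nitrone. The forecaster expected the main cost at C4, the carbon that would become quaternary. It reasoned that two new sigma bonds for two pi bonds should make the step clearly downhill. The forecaster judged that the tetrasubstituted carbon in the bicyclic product would trim that gain.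

Now I want a number for the climb, so I fix my ground: energies are given in electronic energy at ωB97M-V/def2-TZVP//B3LYP-D3(BJ)/def2-SVP in the gas phase and a barrier is counted from the separated molecules, unless something else is named. The calculation arrives at a barrier of 13.5 kcal/mol above the separated molecules, in electronic energy at ωB97M-V/def2-TZVP//B3LYP-D3(BJ)/def2-SVP in the gas phase. On the height of that climb, the blind forecast of 14.0 kcal/mol for the barrier in electronic energy above the separated molecules at ωB97M-V/def2-TZVP//B3LYP-D3(BJ)/def2-SVP in the gas phase came out 0.5 kcal/mol too high, which counts as a hit.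

That was the bare electronic energy. I move to the next kind. Zero-point energy comes in, and I get a barrier of 15.2 kcal/mol above the separated molecules, in electronic energy with zero-point energy at ωB97M-V/def2-TZVP//B3LYP-D3(BJ)/def2-SVP in the gas phase. Enthalpy is my next stop, with a barrier of 14.4 kcal/mol above the separated molecules, in enthalpy at ωB97M-V/def2-TZVP//B3LYP-D3(BJ)/def2-SVP in the gas phase. The free energy of activation is the gap in free energy between the saddle point and the separated reactants, the quantity that a rate depends on. The harmonic treatment gives a barrier of 29.6 kcal/mol above the separated molecules, in free energy (harmonic, 1 atm) at ωB97M-V/def2-TZVP//B3LYP-D3(BJ)/def2-SVP in the gas phase. I swap in the other treatment of the low modes and read a barrier of 29.6 kcal/mol above the separated molecules, in free energy (low modes after Grimme, 1 atm) at ωB97M-V/def2-TZVP//B3LYP-D3(BJ)/def2-SVP in the gas phase. Now the standard state. The harmonic treatment there gives a barrier of 27.7 kcal/mol above the separated molecules, in free energy (harmonic, 1 M) at ωB97M-V/def2-TZVP//B3LYP-D3(BJ)/def2-SVP in the gas phase. The low-mode treatment gives a barrier of 27.7 kcal/mol above the separated molecules, in free energy (low modes after Grimme, 1 M) at ωB97M-V/def2-TZVP//B3LYP-D3(BJ)/def2-SVP in the gas phase.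

I go back to electronic energy and keep the geometries. Only the level of theory varies now. On the geometries optimised at B3LYP-D3(BJ)/def2-SVP, the saddle point's and those of the minima on both sides, the barrier in electronic energy above the separated molecules in the gas phase comes to 7.2 kcal/mol at B3LYP-D3(BJ)/def2-SVP, 11.3 kcal/mol at M06-2X/6-311+G(d,p), 8.8 kcal/mol at ωB97X-D/def2-SVP and 13.5 kcal/mol at ωB97M-V/def2-TZVP. Taking the geometry's own level as reference, in electronic energy in the gas phase, the change from B3LYP-D3(BJ)/def2-SVP to M06-2X/6-311+G(d,p)//B3LYP-D3(BJ)/def2-SVP raises the barrier, counted from the separated molecules, by 4.1 kcal/mol. Likewise, in electronic energy in the gas phase, the change from B3LYP-D3(BJ)/def2-SVP to ωB97X-D/def2-SVP//B3LYP-D3(BJ)/def2-SVP raises the barrier, counted from the separated molecules, by 1.6 kcal/mol.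

Last question: where does the step lead? The step shows a -23.8 kcal/mol reaction energy between the minima at the two ends of the path, in electronic energy at ωB97M-V/def2-TZVP//B3LYP-D3(BJ)/def2-SVP in the gas phase. It also shows a -16.4 kcal/mol reaction energy between the minima at the two ends of the path, in electronic energy at B3LYP-D3(BJ)/def2-SVP in the gas phase. I also find a -34.0 kcal/mol reaction energy between the separate, relaxed molecules of the two sides, in electronic energy at ωB97M-V/def2-TZVP//B3LYP-D3(BJ)/def2-SVP in the gas phase. The blind forecast of -24.0 kcal/mol for the reaction energy in electronic energy between the separate, relaxed molecules of the two sides at ωB97M-V/def2-TZVP//B3LYP-D3(BJ)/def2-SVP in the gas phase came out 10.0 kcal/mol too high.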